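What can be read off the drawings? The trifluoromethyl member is `C[CH:8]=[N+:7]=[N-:6].C[C:4]#[C:1]C(F)(F)F>>C[C@H:8]1[N:7]=[N:6][C:1](C(F)(F)F)=[C:4]1C`, and the ethyl member is `C[CH:8]=[N+:7]=[N-:6].CC[C:1]#[C:4]C>>CC[C:1]1=[C:4](C)[C@H:8](C)[N:7]=[N:6]1`. Both start from the same diazo compound, `C[CH:8]=[N+:7]=[N-:6]`. C8-C4 and N6-C1 are the two new bonds, and a ring of five atoms closes. C4 carries a methyl group in both alkynes. The one change sits on C1: a trifluoromethyl group in one member, an ethyl group in the other. That group stands directly on an atom that gains a bond, and next to C4, the other alkyne carbon that gains one.

What should this change do? The forecaster reasoned that donation from the diazo compound into the empty orbital of the alkyne would govern the barrier. It reasoned that an alkyne with only alkyl groups would keep that orbital high and should give a comparatively high barrier. The forecaster expected the trifluoromethyl group to pull density out of the triple bond and lower the empty orbital. It reasoned that C4 would become the more electrophilic carbon, and that C8 would attack there. The forecaster expected the trifluoromethyl member to have the lower barrier, and it guessed the size of the gap as well.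

Here the level is ωB97M-V/def2-TZVP//B3LYP-D3(BJ)/def2-SVP in the gas phase, energies are told in electronic energy and a barrier is measured from the separated molecules, save where something else is named. On the direction of the effect, the blind forecast that the trifluoromethyl member would have the lower barrier holds: the barrier in electronic energy above the separated molecules at ωB97M-V/def2-TZVP//B3LYP-D3(BJ)/def2-SVP in the gas phase for the trifluoromethyl member, 12.4 kcal/mol, is lower than that for the ethyl member, 17.5 kcal/mol. Set as one difference between the members, the barrier in electronic energy above the separated molecules at ωB97M-V/def2-TZVP//B3LYP-D3(BJ)/def2-SVP in the gas phase of the trifluoromethyl member lies 5.1 kcal/mol below that of the ethyl member. The blind forecast of 4.0 kcal/mol for the gap by which the trifluoromethyl member would lie below the other, both barriers taken in electronic energy above the separated molecules at ωB97M-V/def2-TZVP//B3LYP-D3(BJ)/def2-SVP in the gas phase, came out 1.1 kcal/mol too small, which counts as a hit.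

What has to be known next is whether the two forming bonds, C8-C4 and N6-C1, differ at the transition state. The charges are IAO charges and the bond orders are of Wiberg's kind, in the IAO basis, at B3LYP-D3(BJ)/def2-SVP. The two members are about the same in the C8-C4 distance, the N6-C1 distance and the charge on C8, all at the transition state. The transition state is early in both members.

The changed group sits on C1. What charge does that atom carry? The charge on C1 at the transition state of the trifluoromethyl member, -0.17 e, is more negative than that at the transition state of the ethyl member, -0.08 e. Its partner in the new ring bond is N6, and there the charge on N6 at the transition state of the trifluoromethyl member, -0.08 e, is more positive than that at the transition state of the ethyl member, -0.12 e. That leaves the other alkyne carbon: the charge on C4 at the transition state of the trifluoromethyl member, -0.02 e, is more positive than that at the transition state of the ethyl member, -0.09 e. Does the charge on C4 at the transition state go along with the barrier here?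

In this pair the lower barrier in electronic energy above the separated molecules at ωB97M-V/def2-TZVP//B3LYP-D3(BJ)/def2-SVP in the gas phase goes with the less negative charge on C4 at the transition state.

Where does the step end? The reaction energy in electronic energy between the separate, relaxed molecules of the two sides at ωB97M-V/def2-TZVP//B3LYP-D3(BJ)/def2-SVP in the gas phase for the trifluoromethyl member, -60.2 kcal/mol, is lower than that for the ethyl member, -58.4 kcal/mol. How far does the gap between the barriers hang on the method? The barrier in electronic energy above the separated molecules at B3LYP-D3(BJ)/def2-SVP in the gas phase for the trifluoromethyl member, 9.8 kcal/mol, is lower than that for the ethyl member, 14.4 kcal/mol.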